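The reactant `[H]/N=[C:8](\[C:9](N)=O)[C:3](N)=[C:7](C)C` can be read directly from its drawing. C8 is an imine carbon: it is doubly bonded to a nitrogen that bears hydrogen, and it has single bonds to C9 and to C3. C9 is the carbon of a primary carboxamide group. C3 bears an amino group and is doubly bonded to C7, which carries two methyl groups. In the product `C[C:7](C)([C:9](N)=O)[C:3](N)=[C:8]=N` the carboxamide carbon stands on C7, which has four carbon neighbours there, and C8 is doubly bonded both to its nitrogen and to C3.

Setting the two drawings side by side gives the list of changes. C9-C7 forms. C9-C8 breaks. C8-C3 rises to a double bond, and C3-C7 drops to a single bond. The four reacting atoms C9, C8, C3 and C7 make up a ring of four atoms at the saddle point, with C9 bound in part to both ends of the three-carbon unit.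

What would one expect of that saddle point from the structures alone? The forecaster reasoned that the two methyl groups on C7 would resist the approach of C9, so that the new bond should remain long. It reasoned, mistakenly, that the lone pair of the amino group on C3 could push electron density toward C8, and that the imine nitrogen could take it up (in the reactant that lone pair pushes toward C7 and is only cross-conjugated with the imine). The breaking bond was therefore expected to be the more advanced of the two and also to be stretched a good deal. The forecaster judged that the product should lie above the reactant, and it thought that shifts of a carbon group over such a three-carbon frame would be intrinsically difficult even with lone-pair help.

The geometry comes next, and the calculation gives lengths of 1.78 Å for C9-C7 and 1.78 Å for C9-C8 at the transition state. On the forming bond: the forecast of 2.15 Å for C9-C7 was 0.37 Å too long. On the breaking bond: the forecast of 2.22 Å for C9-C8 was 0.44 Å too long.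

Equal lengths leave open how much of each bond is present, and for that a convention is needed: the bond orders are of Wiberg's kind, in the IAO basis and the charges are IAO charges, at B3LYP-D3(BJ)/def2-SVP on the data set's geometries. The calculation gives C9-C7 with a bond order of 0.64 at the transition state and C9-C8 with a bond order of 0.57. As shares of the whole change: C9-C7 has made 69% of its change in bond order, and C9-C8 has made 38% of its change in bond order. On the two changing bonds: the blind forecast that C9-C8 would be further along than C9-C7 at the transition state does not hold: C9-C7 is further along than C9-C8 at the transition state. The frame of the ring shows C8-C3 with a bond order of 1.07 at the transition state and C3-C7 with a bond order of 1.03. On the position of the saddle point between the two sides: the two forming and breaking bonds have made 54% of their change in bond order on average, and this is a central transition state.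

How high does this four-membered arrangement lie? A word on convention is due here: unless something else is named, an energy here is an electronic energy at B3LYP-D3/TZVP in the gas phase, and a barrier is counted from the reactant as the data set optimised it on its own. The energies are the RGD1 data set's own, at B3LYP-D3/TZVP; the set assigned the saddle point to this reaction with a trained classifier and reports no path followed from it at a DFT level; bond orders and charges are ours, at B3LYP-D3(BJ)/def2-SVP on the data set's geometries. For the forward direction the calculation gives a barrier of 75.8 kcal/mol in electronic energy at B3LYP-D3/TZVP in the gas phase (above the reactant as the data set optimised it on its own). On the barrier: the blind forecast of 40.0 kcal/mol for the barrier in electronic energy at B3LYP-D3/TZVP in the gas phase (above the reactant as the data set optimised it on its own) was 35.8 kcal/mol too low. For the two sides the calculation gives a reaction energy in electronic energy at B3LYP-D3/TZVP in the gas phase (between the molecules of the two sides, each as the data set optimised it on its own) that comes to 14.5 kcal/mol. For the way back the calculation gives a reverse barrier of 61.3 kcal/mol in electronic energy at B3LYP-D3/TZVP in the gas phase (above the product as the data set optimised it on its own).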